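`BrC=[C:1]=[O:6].O=[C:5]=[CH:8]C(F)(F)F`

Two bonds have to form in this step: C8-C1 and C5-O6. Two others change their order: C8-C5 drops to a single bond, and C1-O6 drops to a single bond. C1 and O6 belong to the ketene that carries bromine, `[O:6]=[C:1]=CBr`. C5 and C8 belong to the ketene that carries the trifluoromethyl group, `O=[C:5]=[CH:8]C(F)(F)F`, and C8 holds that group and one hydrogen. In the product, `O=[C:5]1[O:6]/[C:1](=C/Br)[C@H:8]1C(F)(F)F`, the atoms C1, O6, C5 and C8 make up a four-membered ring. C5 bears the carbonyl oxygen of that ring, and C1 bears the exocyclic double bond to the carbon that holds bromine.

The step drawn here, read from left to right, is a [2+2] cycloaddition of two ketenes to a 4-alkylidene beta-lactone (the diketene type).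

The saddle point and the minima on both sides were optimised at B3LYP-D3(BJ)/def2-SVP in the gas phase, and every other level discussed here is a single point on those geometries. What does going from that level to each of the others do to the barrier of this one saddle point? What value does the barrier take at each level? And what becomes of the reaction energy? What follows is electronic energy at B3LYP-D3(BJ)/def2-SVP in the gas phase wherever nothing else is named, with each barrier counted from the separated molecules.

The levels that share the basis set of the geometry come first, and the one with another basis set comes at the end. To begin with, in electronic energy in the gas phase, the change from B3LYP-D3(BJ)/def2-SVP to B3LYP/def2-SVP//B3LYP-D3(BJ)/def2-SVP raises the barrier, counted from the separated molecules, by 5.8 kcal/mol. Next, in electronic energy in the gas phase, the change from B3LYP-D3(BJ)/def2-SVP to PBE0-D3(BJ)/def2-SVP//B3LYP-D3(BJ)/def2-SVP lowers the barrier, counted from the separated molecules, by 2.5 kcal/mol. For the third single point, in electronic energy in the gas phase, the change from B3LYP-D3(BJ)/def2-SVP to ωB97X-D/def2-SVP//B3LYP-D3(BJ)/def2-SVP raises the barrier, counted from the separated molecules, by 2.1 kcal/mol. With the other basis set, in electronic energy in the gas phase, the change from B3LYP-D3(BJ)/def2-SVP to M06-2X/6-31G(d)//B3LYP-D3(BJ)/def2-SVP moves the barrier, counted from the separated molecules, by 0.2 kcal/mol, which counts as about the same.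

Now the barriers themselves, in the same order of levels. The calculation gives this saddle point a barrier of 23.1 kcal/mol in electronic energy above the separated molecules at B3LYP-D3(BJ)/def2-SVP in the gas phase. The first single point yields a barrier of 28.9 kcal/mol in electronic energy above the separated molecules at B3LYP/def2-SVP//B3LYP-D3(BJ)/def2-SVP in the gas phase. Next comes a barrier of 20.6 kcal/mol in electronic energy above the separated molecules at PBE0-D3(BJ)/def2-SVP//B3LYP-D3(BJ)/def2-SVP in the gas phase. The third single point shows a barrier of 25.1 kcal/mol in electronic energy above the separated molecules at ωB97X-D/def2-SVP//B3LYP-D3(BJ)/def2-SVP in the gas phase. The single point with the other basis set returns a barrier of 22.9 kcal/mol in electronic energy above the separated molecules at M06-2X/6-31G(d)//B3LYP-D3(BJ)/def2-SVP in the gas phase.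

There remain the two ends of the step, the two separate ketenes on one side and the four-membered ring on the other. For these two ends the computed starting value is a reaction energy of -30.4 kcal/mol in electronic energy between the separate, relaxed molecules of the two sides at B3LYP-D3(BJ)/def2-SVP in the gas phase. The first single point yields a reaction energy of -25.6 kcal/mol in electronic energy between the separate, relaxed molecules of the two sides at B3LYP/def2-SVP//B3LYP-D3(BJ)/def2-SVP in the gas phase. Next comes a reaction energy of -37.9 kcal/mol in electronic energy between the separate, relaxed molecules of the two sides at PBE0-D3(BJ)/def2-SVP//B3LYP-D3(BJ)/def2-SVP in the gas phase. The third single point shows a reaction energy of -35.0 kcal/mol in electronic energy between the separate, relaxed molecules of the two sides at ωB97X-D/def2-SVP//B3LYP-D3(BJ)/def2-SVP in the gas phase. The single point with the other basis set returns a reaction energy of -35.8 kcal/mol in electronic energy between the separate, relaxed molecules of the two sides at M06-2X/6-31G(d)//B3LYP-D3(BJ)/def2-SVP in the gas phase.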